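`CCOC(=O)[C:5]1=[CH:1][CH2:7][S:9](=O)(=O)[CH2:3][CH:8]=[C:10]1C`

The reactant is a seven-membered ring of S9, C7, C1, C5, C10, C8 and C3. S9 carries two oxygen atoms and is bonded to the two methylene carbons C7 and C3. C7 is bonded to C1, which bears one hydrogen and is double-bonded to C5; C3 is bonded to C8, which bears one hydrogen and is double-bonded to C10. C5 carries the ethyl ester group, C10 carries the methyl group, and these two carbons are bonded to each other. Each carbon with a group stands two bonds from a methylene carbon next to S9: C5 through C1 to C7, C10 through C8 to C3. The reaction as drawn is `CCOC(=O)[C:5]1=[CH:1][CH2:7][S:9](=O)(=O)[CH2:3][CH:8]=[C:10]1C>>CCOC(=O)/[C:5]([CH:1]=[CH2:7])=[C:10](\C)[CH:8]=[CH2:3].O=[S:9]=O`.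

As drawn, from left to right, this step is a cheletropic loss of sulfur dioxide from a 2,7-dihydrothiepine 1,1-dioxide to a hexa-1,3,5-triene whose middle double bond is cis along the chain. In the triene that forms, the chain runs cis through the middle double bond, so the two other groups on that bond, one of them a methyl group, stand cis to each other; whether the bond is labelled E or Z depends only on the priority ranks of its groups.

Two bonds break as drawn, C7-S9 and C3-S9, and both belong to S9, which leaves with its two oxygen atoms. The six ring carbons then form one open chain, running C7, C1, C5, C10, C8, C3. In that chain C7-C1, C5-C10 and C8-C3 are drawn double, while C1-C5 and C10-C8 are drawn single. The ester group stays on C5 and the methyl group on C10. C7 and C3 are the two methylene ends.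

For all that comes next, unless something else is named, an energy here is an electronic energy at B3LYP-D3(BJ)/def2-SVP in the gas phase, and a barrier is counted from the minimum at the reactant end of the path. Bond orders are Wiberg bond orders in the IAO basis. The path has a single stage.

Where along the path does the transition state lie? 50% of the stretch of the path in which the bonds change lies before the transition state. At S9 the two bonds to look at are C7-S9 and C3-S9, and at 50% of the stretch of the path in which the bonds change the electronic energy at B3LYP-D3(BJ)/def2-SVP in the gas phase is 22.6 kcal/mol above the minimum at the reactant end of the path, with C7-S9 at 2.30 Å (bond order 0.30), C3-S9 at 2.51 Å (0.20).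

How high is the barrier for S9 to leave the ring? The calculation gives a barrier in electronic energy above the minimum at the reactant end of the path at B3LYP-D3(BJ)/def2-SVP in the gas phase that comes to 22.6 kcal/mol. Beside this value stands a barrier in electronic energy above the minimum at the reactant end of the path at ωB97M-V/def2-TZVP//B3LYP-D3(BJ)/def2-SVP in the gas phase that comes to 39.8 kcal/mol.

How far have the two breaking bonds come at the transition state? Early or late is judged here by the bond orders: on average the two breaking bonds have come 67% of their way at the transition state (early under 40%, late over 60%), which makes it late; the place on the way, in per cent of the stretch, is a second measure.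

Back at S9, at 100% of the stretch of the path in which the bonds change the electronic energy at B3LYP-D3(BJ)/def2-SVP in the gas phase is 18.5 kcal/mol above the minimum at the reactant end of the path, with C7-S9 at 2.76 Å (bond order 0.08), C3-S9 at 2.96 Å (0.03). From the point at 100% of that stretch the energy has 2.9 kcal/mol yet to fall to the minimum at the product end of the path. The calculation finds a reaction energy of 15.6 kcal/mol in electronic energy between the minima at the two ends of the path at B3LYP-D3(BJ)/def2-SVP in the gas phase. A basis as small as def2-SVP describes oxidised sulfur poorly. For steps of this kind the more reliable ωB97M-V/def2-TZVP puts the reaction energy about 10 kcal/mol higher than B3LYP-D3(BJ)/def2-SVP does, which would make it about +26 kcal/mol for this step.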